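`CC(C)(C)[N+:1](=[CH2:3])[O-:8].CCO[C:6]#[CH:7]>>CCO[C:6]1=[CH:7][CH2:3][N:1](C(C)(C)C)[O:8]1`

`CC(C)(C)[N+:1](=[CH2:3])[O-:8].C1CC1[C:6]#[CH:7]>>CC(C)(C)[N:1]1[CH2:3][CH:7]=[C:6](C2CC2)[O:8]1`

Read from left to right, both reactions drawn here are of one class: each is a 1,3-dipolar cycloaddition of a nitrone to an alkyne.

The single change between the two structures is the group on C6, an atom that gains a bond in the reaction: the ethoxy member carries an ethoxy group there, joined through its oxygen, and the cyclopropyl member carries a cyclopropyl ring, joined through one of its three carbons. The nitrone is the same molecule in both members: a methylene carbon, C3, is double-bonded to a positively charged nitrogen, N1, which also holds a tert-butyl group and the negatively charged oxygen O8. The alkyne in each member is terminal, with a hydrogen on C7 and the varied group on C6. In both reactions two bonds form, C3-C7 and O8-C6, and no two atoms lose their connection. C3-N1 drops to a single bond, and the triple bond C7-C6 becomes a double bond. Each product is a neutral five-membered ring of N1, C3, C7, C6 and O8, with the tert-butyl group on N1; the ethoxy member's product has the ethoxy group on C6, and the cyclopropyl member's product has the cyclopropyl ring there.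

Every barrier below is an electronic energy in the gas phase; a barrier means, for both members, the height above the separated molecules; no structure is optimised anew for either level: the geometries are those of B3LYP-D3(BJ)/def2-SVP; gaps of 1.0 kcal/mol or less are left uncalled.

The ethoxy member's barrier stands at 12.3 kcal/mol and the cyclopropyl member's at 15.2 kcal/mol at B3LYP/def2-SVP, a gap of 2.9 kcal/mol with the ethoxy member as the lower.

The ethoxy member comes to a barrier of 5.0 kcal/mol at B3LYP-D3(BJ)/def2-SVP, the cyclopropyl member to one of 7.9 kcal/mol, a gap of 2.9 kcal/mol with the ethoxy member as the lower.

The change from B3LYP/def2-SVP to B3LYP-D3(BJ)/def2-SVP moves the ethoxy member's barrier by -7.3 kcal/mol and the cyclopropyl member's by -7.3 kcal/mol; the gap, the cyclopropyl member's barrier less the ethoxy member's, stays at +2.9 kcal/mol: unchanged to the tenth.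

Among 334 counted pairs that 339 reactions of the class form, by size, the median move is 7.4 kcal/mol for a barrier and 0.6 kcal/mol for a gap, and eight gaps of ten move by 1.1 kcal/mol or less; of the 221 pairs whose gap is called at B3LYP/def2-SVP, the order at B3LYP-D3(BJ)/def2-SVP is the same in 190, the reverse in 2 and too close to call in 29; this pair is one of those counted.

With a further pair of the class in view, the gap at B3LYP/def2-SVP stands for the gap at B3LYP-D3(BJ)/def2-SVP, give or take 1.1 kcal/mol in eight cases of ten; against a gap's 0.6 kcal/mol, a barrier's own median move is 7.4 kcal/mol: twice as much or more; none of these numbers says how accurate either level is.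

With 0.0 kcal/mol, the move of this pair's gap lies within the allowance of 1.1 kcal/mol; the ethoxy member has the lower barrier at B3LYP/def2-SVP and at B3LYP-D3(BJ)/def2-SVP alike: the order holds.

How often such an estimate holds was counted on some computed cases of the class; for further cases it may hold less often.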